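`C[C@@H:8]1[C:7](=O)[CH:5]=[C:2]1Cl>>C/[CH:8]=[C:2](/Cl)[CH:5]=[C:7]=O`

`CO[C:2]1=[CH:5][C:7](=O)[C@@H:8]1C>>CO/[C:2]([CH:5]=[C:7]=O)=[CH:8]/C`

One class holds both reactions shown: taken from left to right as drawn, either one is an electrocyclic ring opening of a cyclobutenone to a vinylketene.

The single change between the two structures sits on C2: the chloro member carries a chlorine atom there, the methoxy member a methoxy group. On the left-hand side, each member is a four-membered ring with a ketone carbonyl and a methyl group on the neighbouring ring carbon. On the right-hand side, each member is an open chain with a ketene at one end and the methyl group at the other. In both members C7-C8 breaks and the ring opens. C7-C5 rises to a double bond, C2-C8 rises to a double bond, and C5-C2 drops to a single bond. On both sides the changed group stands directly on C2, an atom whose bonds change, and C2 is bonded to C8, one end of the bond that breaks.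

Lower means further towards the negative; at 1.0 kcal/mol or less apart, two reaction energies are too close to call; the four numbers rest on the structures optimised at B3LYP-D3(BJ)/def2-SVP, on which the harmonic frequencies are computed at the same level; neither the level nor the medium changes: each number is a reaction energy at B3LYP-D3(BJ)/def2-SVP in the gas phase; both reaction energies are defined alike: the difference between the reactant and the product, each at its lowest located minimum, with the left-hand side subtracted; the zero-point-corrected energy of a molecule is its electronic energy together with what its harmonic vibrations hold at absolute zero.

The chloro member's reaction energy in electronic energy amounts to -3.3 kcal/mol, the methoxy member's to 2.2 kcal/mol, so that the chloro member lies 5.5 kcal/mol lower.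

Taken in the zero-point-corrected energy, the reaction energy is -4.6 kcal/mol in the chloro member's case and 0.8 kcal/mol in the methoxy member's; the two differ by 5.4 kcal/mol, with the chloro member the lower.

The difference, the methoxy member's reaction energy less the chloro member's, is itself a reaction energy: that of a formal exchange, the methoxy member's reaction run forwards and the chloro member's run backwards.

As the kind of energy changes, the chloro member's reaction energy shifts by -1.3 kcal/mol, the methoxy member's by -1.4 kcal/mol; the difference was +5.5 kcal/mol and becomes +5.4 kcal/mol: a change of 0.1 kcal/mol.

For this class the count runs over 275 pairs, which draw on 256 reactions: the median shift of a reaction energy is 1.1 kcal/mol in size, the median change of a difference 0.2 kcal/mol; eight in ten differences change by 0.4 kcal/mol or less; of 198 pairs with a lower member in electronic energy, that member is still the lower in the zero-point-corrected energy in 193, the other one in none, and the call is too close in 5; this pair was itself counted.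

If the pair is a new one of this class, estimate the difference in the zero-point-corrected energy by the one in electronic energy; eight times out of ten the two lie within 0.4 kcal/mol; in 193 of the 198 ranked pairs the lower member stays the same; one reaction energy alone shifts by 1.1 kcal/mol in the median, at least double the 0.2 kcal/mol of a difference; the counts compare one setting with the other and give no verdict on the harmonic treatment.

Held against that rule, this pair's difference changes by 0.1 kcal/mol, within the rule's 0.4 kcal/mol; in electronic energy as in the zero-point-corrected energy, the lower reaction energy belongs to the chloro member.

How often such an estimate holds was counted on some computed cases of the class; for further cases it may hold less often.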